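Which bonds have to be made and broken, by atom label, in `[H]/N=C\C(N)[NH:7][CH:9]=O>>[H]/N=C\C(N)[N:7]=[C:9]=O.[H][H]`?

What is called its class here: steps of two public data sets, computed anew, whose bonds form, break and change in order between the same elements and in the same pattern as this one's.

H7-H9 has to be made, and C9-H9 and N7-H7 have to be broken: one bond forms and two break. Both hydrogens that are lost sit on the reacting pair N7 and C9, one on each atom, and these two atoms are bonded to each other in the reactant.

What is the reactant at those atoms? It is a formamide with a substituent on nitrogen. C9 is the formyl carbon and bears a doubly bonded oxygen, H9 and N7. N7 is the amide nitrogen and bears C9, H7 and a saturated carbon of the side chain.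

What sits on that saturated carbon? Besides N7 it carries one hydrogen, an amino group and an imine carbon. The imine carbon bears one hydrogen and a double bond to a nitrogen that has a hydrogen of its own. The amino group and the imine are drawn alike on both sides of the arrow, and no bond of theirs stands among those that change. No atom in the reaction as drawn carries a formal charge.

What shape do the reacting atoms take on the way? At the saddle point N7, C9, H9 and H7 form a ring of four atoms.

What is new in the products? One molecule has become two. N7-C9 rises to a double bond, so C9 now bears two double bonds and no hydrogen, and N7 bears no hydrogen: the formamide has become an isocyanate. H9 and H7 leave as a molecule of dihydrogen.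

Counted from the minimum at the reactant end of the path: electronic energies, gas phase, geometries from B3LYP-D3(BJ)/def2-SVP throughout.

This step's barrier is 85.9 kcal/mol at M06-2X/def2-TZVP and 84.3 kcal/mol at ωB97M-V/def2-TZVP: it moves by -1.6 kcal/mol.

Of its class 52 steps are computed alike: for them that move has a median of -1.1 kcal/mol, and eight of ten lie between -1.6 kcal/mol and -0.6 kcal/mol: this step lies at the lower edge of that span.

In eight of ten or more of these steps the class's median, added to the barrier at M06-2X/def2-TZVP, gave the barrier at ωB97M-V/def2-TZVP to within 0.5 kcal/mol: on a next step of the class computed alike allow for that much.

For this step the sum is 84.8 kcal/mol and the barrier at ωB97M-V/def2-TZVP 84.3 kcal/mol: 0.5 kcal/mol apart, within the allowance; without the median added the miss is 1.6 kcal/mol; this step is itself among the 52 steps counted.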